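Start with what sits on the reacting atoms of the two partners, `CO[c:8]1[cH:3][cH:7]o[cH:9]1` and `C/[N:2]=[CH:1]/c1ccncc1`. The furan carries a methoxy group on C8. C9 and C7 are the two furan carbons bonded to the ring oxygen, and each bears one hydrogen. C9 stands next to the methoxy-bearing C8, and C7 stands next to C3, which bears one hydrogen. On the imine, C1 bears a hydrogen and the pyridine ring, and N2 bears a methyl group.

The imine adds across C9 and C7, and it can do that two ways round. In the meta pairing, drawn in its exo form as `CO[c:8]1[cH:3][cH:7]o[cH:9]1.C/[N:2]=[CH:1]/c1ccncc1>>CO[C:8]1=[CH:3][C@@H:7]2O[C@H:9]1[C@@H:1](c1ccncc1)[N:2]2C`, C9-C1 forms and C7-N2 forms. In the para pairing, drawn in its exo form as `CO[c:8]1[cH:3][cH:7]o[cH:9]1.C/[N:2]=[CH:1]/c1ccncc1>>CO[C:8]1=[CH:3][C@@H:7]2O[C@H:9]1[N:2](C)[C@H:1]2c1ccncc1`, C7-C1 forms and C9-N2 forms. In both pairings C1-N2 drops to a single bond, C8-C3 rises to a double bond, and the ring oxygen ends up as a bridge across the new six-membered ring. Each product keeps the methoxy group on C8. In a meta product the pyridine-bearing C1 is bonded to C9, and in a para product the methyl-bearing N2 is bonded to C9 in that place. Each pairing comes in an exo and an endo form, which gives four paths. Both forms of a pairing make the same bonds and go by different names.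

The forecaster reasoned that the methoxy group on C8 would concentrate the top filled orbital on C9. It reasoned that C9 would be doubly enriched as the enol-ether carbon. The forecaster reasoned that the pyridine ring would make C1 the electrophilic end of the imine. The forecaster expected that the best orbital match would join C9 to C1 and C7 to N2, and that both meta paths would lie below both para paths. Within each pairing the endo transition state should lie below the exo one, with the pyridine ring over the furan. The forecaster expected that the barriers would rise in the order endo meta, exo meta, endo para, exo para.

Unless the sentence names something else, read every energy as electronic energy at ωB97M-V/def2-TZVP on geometries from B3LYP-D3(BJ)/def2-SVP in the gas phase and every barrier as measured from the separated molecules. The blind forecast that the barriers would rise in the order the endo meta path, the exo meta path, the endo para path and the exo para path does not hold: in rising order of the barrier in electronic energy above the separated molecules at ωB97M-V/def2-TZVP//B3LYP-D3(BJ)/def2-SVP in the gas phase: the endo meta path, 22.6 kcal/mol, and the exo meta path, 23.2 kcal/mol, about the same; the exo para path, 24.5 kcal/mol; the endo para path, 25.8 kcal/mol.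

Take the two meta paths side by side: the barrier in electronic energy above the separated molecules at ωB97M-V/def2-TZVP//B3LYP-D3(BJ)/def2-SVP in the gas phase of the endo meta path and that of the exo meta path lie 0.6 kcal/mol apart, which counts as about the same. The endo meta path and the exo meta path lie too close to name a winner. Across the fork, the barrier in electronic energy above the separated molecules at ωB97M-V/def2-TZVP//B3LYP-D3(BJ)/def2-SVP in the gas phase of the exo para path lies 1.9 kcal/mol above that of the endo meta path. On the endo side of the same fork, the barrier in electronic energy above the separated molecules at ωB97M-V/def2-TZVP//B3LYP-D3(BJ)/def2-SVP in the gas phase of the endo meta path lies 3.2 kcal/mol below that of the endo para path.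

Now to the transition states themselves: charges are IAO charges and bond orders are Wiberg bond orders in the IAO basis, at B3LYP-D3(BJ)/def2-SVP. As to their place on the path, the transition state is central in all four paths. Each has two new bonds to look at. For the meta pairing, C9-C1 stands at 49% of its change in bond order at the transition state of the exo meta path, and C7-N2 stands at 51% of its change in bond order. C7-N2 and C9-C1 are about equally far along at the transition state of the exo meta path. The endo form of that pairing has its own pair of values: C9-C1 stands at 44% of its change in bond order at the transition state of the endo meta path, and C7-N2 stands at 55% of its change in bond order. On the para side, C7-C1 stands at 44% of its change in bond order at the transition state of the exo para path, and C9-N2 stands at 53% of its change in bond order. For endo para, C7-C1 stands at 42% of its change in bond order at the transition state of the endo para path, and C9-N2 stands at 55% of its change in bond order.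

Where does the charge sit on the furan carbons that take these bonds? Exo meta has a charge of 0.02 e on C9 at the transition state of the exo meta path beside a charge of 0.13 e on C7. Endo meta has a charge of 0.00 e on C9 at the transition state of the endo meta path beside a charge of 0.14 e on C7. Exo para has a charge of 0.05 e on C7 at the transition state of the exo para path beside a charge of 0.11 e on C9. Endo para has a charge of 0.03 e on C7 at the transition state of the endo para path beside a charge of 0.10 e on C9. And on the imine? The meta paths carry a charge of -0.30 e on N2 at the transition state of the exo meta path and a charge of -0.29 e on N2 at the transition state of the endo meta path. The para paths carry a charge of -0.28 e on N2 at the transition state of the exo para path and a charge of -0.28 e on N2 at the transition state of the endo para path. At the imine carbon the meta paths have a charge of -0.03 e on C1 at the transition state of the exo meta path and a charge of -0.04 e on C1 at the transition state of the endo meta path. The para paths have a charge of -0.05 e on C1 at the transition state of the exo para path and a charge of -0.06 e on C1 at the transition state of the endo para path.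

Beyond the transition states lie the four bridged products. Exo meta comes to a reaction energy of -7.8 kcal/mol in electronic energy between the separate, relaxed molecules of the two sides at ωB97M-V/def2-TZVP//B3LYP-D3(BJ)/def2-SVP in the gas phase on the exo meta path. Endo meta comes to a reaction energy of -9.4 kcal/mol in electronic energy between the separate, relaxed molecules of the two sides at ωB97M-V/def2-TZVP//B3LYP-D3(BJ)/def2-SVP in the gas phase on the endo meta path. Exo para comes to a reaction energy of -8.2 kcal/mol in electronic energy between the separate, relaxed molecules of the two sides at ωB97M-V/def2-TZVP//B3LYP-D3(BJ)/def2-SVP in the gas phase on the exo para path. Endo para comes to a reaction energy of -8.9 kcal/mol in electronic energy between the separate, relaxed molecules of the two sides at ωB97M-V/def2-TZVP//B3LYP-D3(BJ)/def2-SVP in the gas phase on the endo para path.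

The same four transition states also carry a second set of barriers, for the reader to set beside the ones above. Exo meta has a 21.1 kcal/mol barrier in electronic energy above the separated molecules at B3LYP-D3(BJ)/def2-SVP in the gas phase on the exo meta path. Endo meta has a 19.2 kcal/mol barrier in electronic energy above the separated molecules at B3LYP-D3(BJ)/def2-SVP in the gas phase on the endo meta path. Exo para has a 21.2 kcal/mol barrier in electronic energy above the separated molecules at B3LYP-D3(BJ)/def2-SVP in the gas phase on the exo para path. Endo para has a 22.1 kcal/mol barrier in electronic energy above the separated molecules at B3LYP-D3(BJ)/def2-SVP in the gas phase on the endo para path.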